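Start with the groups on and next to the reacting atoms, as drawn here: `CCC[C:6]1=[C:4](C)[CH2:3][C:7](=[O:5])[CH2:8]1>>CCC[C:6]([C:4](C)=[CH2:3])=[CH2:8].[C-:7]#[O+:5]`. The step drawn here, read from left to right, is a cheletropic loss of carbon monoxide from a cyclic ketone to a diene. What is the reactant? It is a ketone in a five-membered ring, with O5 on the carbonyl carbon C7. What flanks C7? Two methylene carbons, C3 and C8. Where do those two lead? C3 is attached to C4, which bears a methyl group, and C8 is attached to C6, which bears a propyl group; C4 and C6 are joined by the ring's carbon-carbon double bond. Which bonds must break? C3-C7 breaks, and C8-C7 breaks in the same step. What leaves? C7 departs with O5 as carbon monoxide, drawn with a triple bond between these two atoms, a formal minus charge on C7 and a formal plus charge on O5. And the four carbons left behind? C3-C4 rises to a double bond, C6-C8 rises to a double bond, and C4-C6 drops to a single bond. The diene `[CH2:3]=[C:4](C)[C:6](=[CH2:8])CCC` has C3 and C8 as its two terminal carbons. Barriers are heights above the reactant at its lowest located minimum; all barriers rest on electronic energies from B3LYP-D3(BJ)/def2-SVP; every structure stays as optimised in the gas phase; a solvent model changes the energy alone. This step's barrier is 56.7 kcal/mol in the gas phase and 58.0 kcal/mol in a conductor-like polarizable continuum model of toluene: a change of +1.3 kcal/mol. Across the 453 steps counted in this class, eight of ten shifts lie from +0.6 kcal/mol to +1.4 kcal/mol, around a median of +1.1 kcal/mol; this step belongs to those counted and lies within that span. As for a further step of this class, the estimate of the barrier in the conductor-like model of toluene is the value in the gas phase plus 1.1 kcal/mol, in most cases within 0.5 kcal/mol (so far does the span reach from its median); the margin is on the shift alone, not on how true the continuum model is. Taking this step as the case, 56.7 kcal/mol plus 1.1 kcal/mol is 57.8 kcal/mol, beside 58.0 kcal/mol computed in the conductor-like model of toluene; the gap, 0.2 kcal/mol, lies inside the margin; had nothing been added, 1.3 kcal/mol would lie between the two.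

How often such an estimate holds was counted on some computed cases of the class; for further cases it may hold less often.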